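Start at the groups around the reacting atoms in `c1cncc([C:1]2=[CH:8][C:4](=[O:3])[C:10](=[O:2])[O:7]2)c1>>c1cncc([C:1]([CH:8]=[C:4]=[O:3])=[O:7])c1.[C-:10]#[O+:2]`: C4 and C10 are neighbouring carbonyl carbons, C4 bearing O3 and C10 bearing O2, while C10 is also bonded to the ring oxygen O7, and C4 to the ring carbon C8, which carries one hydrogen.

As drawn, from left to right, this step is a loss of carbon monoxide from a furan-2,3-dione to an alpha-oxoketene.

The left side is a single molecule, `[O:3]=[C:4]1[CH:8]=[C:1](c2cccnc2)[O:7][C:10]1=[O:2]`: a five-membered ring of C1, C8, C4, C10 and O7, with a double bond between C1 and C8. C1 also bears a pyridine ring, joined through a carbon meta to the ring nitrogen. The right side holds two molecules. One is the open chain `[O:3]=[C:4]=[CH:8][C:1](=[O:7])c1cccnc1`, in which the pyridine ring sits on the ketone carbon C1, with O7 as its oxygen, and C8 links C1 to the ketene carbon C4. The other is `[C-:10]#[O+:2]`, made up of C10 and O2 alone, drawn with a triple bond, a formal minus charge on C10 and a formal plus charge on O2. Two bonds break: O7-C10 is lost from the ring, and C10-C4 is lost as well. The drawing shows no new bond between atoms that were apart on the left. O7-C1 rises to a double bond, C8-C1 drops to a single bond, and C4-C8 rises to a double bond. C4 carries two double bonds on the right, to O3 and to C8.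

Each reaction energy is taken between the separate, relaxed molecules of the two sides; one set of geometries, optimised at B3LYP-D3(BJ)/def2-SVP, serves both levels; the energies are electronic, in the gas phase.

From B3LYP-D3(BJ)/def2-SVP to ωB97M-V/def2-TZVP this step's reaction energy goes from 21.4 kcal/mol to 13.4 kcal/mol; that is a shift of -8.0 kcal/mol.

For this class (350 counted steps), shifts run from -8.7 kcal/mol to -6.3 kcal/mol in eight cases of ten, with a median of -8.0 kcal/mol; this step, one of those counted, lies inside that span.

For a further step in this class, its reaction energy at B3LYP-D3(BJ)/def2-SVP less 8.0 kcal/mol stands for the one at ωB97M-V/def2-TZVP, give or take 1.7 kcal/mol, that span's farthest reach from its median; it is the shift's spread that the margin measures: how near either level comes to the true value is another matter.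

On this step 21.4 kcal/mol less 8.0 kcal/mol gives 13.4 kcal/mol, which is the value computed at ωB97M-V/def2-TZVP to the tenth.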